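`FC(F)(F)[C:2]#[N+:7][O-:5].CS[CH:3]=[CH2:6]>>CS[C@H:3]1[C:2](C(F)(F)F)=[N:7][O:5][CH2:6]1`

`CC[C:2]#[N+:7][O-:5].CS[CH:3]=[CH2:6]>>CC[C:2]1=[N:7][O:5][CH2:6][C@@H:3]1SC`

Read from left to right, both reactions drawn here are of one class: each is a 1,3-dipolar cycloaddition of a nitrile oxide to an alkene.

The trifluoromethyl member and the ethyl member share one alkene, methyl vinyl sulfide, with C3 carrying the sulfur and C6 as its methylene end. They also share the reacting part of the nitrile oxide: the chain C2, N7, O5, with a formal plus charge on N7 and a formal minus charge on O5. Two bonds form in each reaction: C2-C3 and O5-C6. The carbon end of the nitrile oxide joins the sulfur-bearing alkene carbon, and its oxygen end joins the methylene end. No bond is drawn as breaking. C3-C6 drops to a single bond, and C2-N7 goes from triple to double as drawn. The one group that is changed sits on C2: a trifluoromethyl group in the trifluoromethyl member, an ethyl group in the ethyl member. C2 is itself an atom that takes on a new bond, so the change stands directly on a reacting atom. Each product is a neutral five-membered ring, an isoxazoline, running C2, N7, O5, C6, C3 and back to C2. It keeps the varied group on C2, which has a double bond to N7, and the methylthio group on C3.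

For either member a barrier is the height above the separated molecules; at 1.0 kcal/mol or less a gap counts as too close to call; the level B3LYP-D3(BJ)/def2-SVP and the gas phase apply to every barrier here; the geometries come from B3LYP-D3(BJ)/def2-SVP for both kinds of energy, the harmonic frequencies from the same level; the zero-point-corrected energy is the electronic energy plus the zero-point energy of the harmonic vibrations. In electronic energy one finds a barrier of 9.2 kcal/mol for the trifluoromethyl member and of 11.1 kcal/mol for the ethyl member; between the two lies a gap of 1.9 kcal/mol, the trifluoromethyl member being the lower. The trifluoromethyl member comes to a barrier of 9.8 kcal/mol in the zero-point-corrected energy, the ethyl member to one of 11.9 kcal/mol; the trifluoromethyl member's is the lower by 2.1 kcal/mol. Between electronic energy and the zero-point-corrected energy the two barriers move by +0.6 kcal/mol (the trifluoromethyl member) and +0.8 kcal/mol (the ethyl member); the ethyl member's barrier less the trifluoromethyl member's makes a gap of +1.9 kcal/mol before the change and of +2.1 kcal/mol after, a move of 0.2 kcal/mol. Over 781 counted pairs, made of 884 reactions of this class, the same change of the kind of energy moves a barrier by 0.8 kcal/mol in the median and a pair's gap by 0.2 kcal/mol, sizes without sign; eight of ten gaps move by 0.4 kcal/mol or less; where the gap is called in electronic energy, in 445 pairs, the order holds in the zero-point-corrected energy in 422, turns in none and is too close to call in 23; this pair is one of those counted. Turning to a further pair of the class, the estimate of the gap in the zero-point-corrected energy is the gap in electronic energy, to within 0.4 kcal/mol in eight cases of ten; a barrier by itself moves by 0.8 kcal/mol in the median, at least twice as far as a gap (0.2 kcal/mol); none of these numbers says how accurate the harmonic treatment is. This pair's own move of the gap, 0.2 kcal/mol, lies within the 0.4 kcal/mol that covers eight cases of ten; the pair's order holds: the trifluoromethyl member has the lower barrier in electronic energy and in the zero-point-corrected energy.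

How often such an estimate holds was counted on some computed cases of the class; for further cases it may hold less often.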